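On seeing `CC1([C@H](C(C)(C)[C@@H]1NC(c1nccnc1)=O)Oc1c[c:2]([Cl:1])c(cc1)C#N)C.c1cc(cc[c:6]1[O-:5])F>>c1cc(C#N)[c:2]([O:5][c:6]2ccc(cc2)F)cc1O[C@H]1C(C)([C@@H](C1(C)C)NC(c1nccnc1)=O)C.[Cl-:1]`, the forecaster reasoned that the cyano group beside C2 could carry the negative charge that would build up on the ring.

The change drawn is an attack by an anion on a halogen-bearing aromatic carbon.

The forecaster judged one cyano group to be limited help. It reasoned that the alkoxy group meta to C2 would give no donation into that position and only a mild inductive pull. With chloride as the leaving group, the forecaster expected no true addition intermediate. At the one transition state, O5 should be largely bonded to C2, and the chlorine should be strongly stretched away.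

Next came the nucleophile. The forecaster thought phenoxide a delocalised, fairly soft anion. It reasoned that the fluorine para to the oxygen would weaken it a little further, so the 4-fluorophenoxide would be no strong nucleophile. Chloride should be the more stable anion and the new aryl ether bond should be strong, so the step should be exothermic. That should favour a transition state somewhat early with respect to chloride loss. It reasoned that the ring would have to accept the charge, so that transition state should be advanced all the same. The forecaster expected the forming bond to remain longer than the final ether bond. It expected the breaking bond to be stretched beyond its length in the substrate.

For the barrier, the forecaster pictured the anion bound to the substrate by ion-dipole attraction and probably by a weak contact with the amide hydrogen. It expected part of that binding to be given up when O5 reaches C2. Delocalised charge at the transition state should keep some of the stabilisation.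

Over to the calculation.

The source of both energies and geometries is OrbMol v2 (a neural network potential).

Energies are gas-phase free energy (low modes after Grimme, at 298 K and 1 atm), counted from the partners' complex.

For the step as a whole, the computation finds a -12.1 kcal/mol reaction energy, from one end of the path to the other, with the products together as one complex.

The climb comes out as a 25.0 kcal/mol barrier. The barrier counts from one arrangement and conformer of the partners, and a lower one may exist.

The blind guess of 21.0 kcal/mol for the barrier was 4.0 kcal/mol too low.

Charges and Wiberg bond orders were computed with GFN2-xTB.

How far have the bonds changed at the saddle point? Here the calculation shows C2-O5 with a bond order of 0.49 in the transition structure, C2-Cl1 with a bond order of 0.91 and C6-O5 with a bond order of 1.19.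

The new bond comes next: the optimised structures have C2-O5 at 1.36 Å in the path's last minimum and a C2-O5 distance of 1.77 Å in the transition state.

The guess of 1.85 Å for C2-O5 lay 0.08 Å too long.

For the bond to chlorine, the computed structures show C2-Cl1 measuring 1.73 Å in the path's first minimum and a C2-Cl1 distance of 1.79 Å at the saddle.

The guess of 2.05 Å for C2-Cl1 was 0.26 Å too long. The potential imitates ωB97M-V with def2-TZVPD. One shift fitted to DFT on steps of this kind lowered the energy of the saddle point by three tenths of a kcal/mol.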